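Let us put both reactants on the board and read them as drawn. The hydroxy member is `C=[C:3]([C:2](C)=O)/[C:1](O)=[CH:4]\O`, the hydrogen member is `C=[C:3]([C:2](C)=O)/[CH:1]=[CH:4]\O`. In each, C3 carries a methylene group, the acetyl carbon C2 and the carbon C1. C1 is double-bonded to C4, and C4 bears a hydroxy group. The products are `C=[C:3]=[C:1](O)[CH:4](O)[C:2](C)=O` and `C=[C:3]=[CH:1][CH:4](O)[C:2](C)=O`. Between reactant and product the acetyl group changes its place: C2-C4 forms and C2-C3 breaks. C1-C3 rises to a double bond, and C1-C4 drops to a single bond. The four reacting atoms make a ring of four at the saddle point.

What is changed is the group on C1, hydroxy in one member and hydrogen in the other. C1 neither gains nor gives up a bond to C2. It sits between C3 and C4, next to both of the atoms that do.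

What would one say from the structures alone? The forecaster pictured an acyl fragment poor in electrons over a three-carbon unit rich in electrons. It reasoned that the extra density would sit on the two outer carbons, with none at the middle one. A donor on that middle carbon should therefore help the transition state hardly at all, and its lone pair might even push against the filled orbital. The forecaster also thought that contacts among the oxygen groups would steady the hydroxy reactant. The hydrogen member was thus expected to have the lower barrier, by a small gap.

Now we need energies, and the convention comes in: what follows is electronic energy at B3LYP-D3/TZVP in the gas phase wherever nothing else is named, with each barrier counted from the reactant as the data set optimised it on its own. The energies are the RGD1 data set's own, at B3LYP-D3/TZVP; the set assigned each saddle point to its reaction with a trained classifier and reports no path followed from any of them at a DFT level; bond orders and charges are ours, at B3LYP-D3(BJ)/def2-SVP on the data set's geometries.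

On the two barriers side by side: the blind forecast that the hydrogen member would have the lower barrier does not hold: the barrier in electronic energy at B3LYP-D3/TZVP in the gas phase (above the reactant as the data set optimised it on its own) for the hydrogen member, 78.1 kcal/mol, is higher than that for the hydroxy member, 65.6 kcal/mol. On the size of the gap: the blind forecast of 2.0 kcal/mol for the gap by which the hydrogen member would lie below the other, both barriers taken in electronic energy at B3LYP-D3/TZVP in the gas phase (above the reactant as the data set optimised it on its own), came out 14.5 kcal/mol too large. From one member to the other, the calculation finds that the barrier in electronic energy at B3LYP-D3/TZVP in the gas phase (above the reactant as the data set optimised it on its own) of the hydroxy member lies 12.5 kcal/mol below that of the hydrogen member.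

We look at the two saddle points next, and a word on the measures is due: charges are IAO charges and bond orders are Wiberg bond orders in the IAO basis, at B3LYP-D3(BJ)/def2-SVP on the data set's geometries. The forming bond comes up at once, and the calculation finds that the share of its change in bond order that C2-C4 has made at the transition state of the hydroxy member, 71%, is larger than that at the transition state of the hydrogen member, 50%. For the breaking bond it finds that the share of its change in bond order that C2-C3 has made at the transition state of the hydrogen member, 54%, is larger than that at the transition state of the hydroxy member, 33%. Within each member, C2-C4 is further along than C2-C3 at the transition state of the hydroxy member, while C2-C3 and C2-C4 are about equally far along at the transition state of the hydrogen member. As to position, the transition state is central in both members.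

Where does each step come out in energy? The calculation finds that the reaction energy in electronic energy at B3LYP-D3/TZVP in the gas phase (between the molecules of the two sides, each as the data set optimised it on its own) for the hydroxy member, 16.6 kcal/mol, is higher than that for the hydrogen member, 15.1 kcal/mol.

Then the charges on the reacting atoms. On the acetyl carbon, the calculation gives that the charge on C2 at the transition state of the hydroxy member, 0.31 e, is more negative than that at the transition state of the hydrogen member, 0.35 e. On the carbon that receives it, the charge on C4 at the transition state of the hydrogen member, 0.02 e, and that at the transition state of the hydroxy member, 0.02 e, are about the same. On the carbon that it leaves, the charge on C3 at the transition state of the hydroxy member, -0.10 e, is more negative than that at the transition state of the hydrogen member, -0.05 e. Does the charge on C3 go along with the barrier here?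

In this pair the lower barrier in electronic energy at B3LYP-D3/TZVP in the gas phase goes with the more negative charge on C3 at the transition state.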